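Both paths start from the same two molecules, the diene `N#C/[CH:4]=[CH:9]/[CH:3]=[CH2:8]` and the thioketone `c1coc([C:6](c2ccco2)=[S:2])c1`. The four-carbon chain of the diene runs from C4 through C9 and C3 to C8. C4 carries the cyano group and one hydrogen, and C8 is a methylene end. In the thioketone, C6 carries two furan rings and is double-bonded to S2. Whichever way the partners meet, the carbon and the sulfur of that double bond attach to the two ends of the chain, and two new single bonds form. Each product holds a six-membered ring with one sulfur atom in it. On both paths C6-S2 drops to a single bond, C4-C9 and C3-C8 drop to single bonds, and C9-C3 rises to a double bond. The furan rings stay on C6 as drawn, and C4 becomes a stereocentre in both products.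

The fork lies in which end of the chain receives sulfur. One path closes C8-S2 and C4-C6 and leads to `N#C[C@H:4]1[CH:9]=[CH:3][CH2:8][S:2][C:6]1(c1ccco1)c1ccco1`. The other closes C4-S2 and C8-C6 and leads to `N#C[C@@H:4]1[CH:9]=[CH:3][CH2:8][C:6](c2ccco2)(c2ccco2)[S:2]1`. Read around the ring, the atoms of the one product run C4, C9, C3, C8, S2, C6, and those of the other run C4, C9, C3, C8, C6, S2. Sulfur therefore sits between C8 and C6 in the one ring and between C4 and C6 in the other. Three questions are open. How far has each new bond come at each transition state? How high is each barrier? How is charge spread over the reacting atoms on each path?

By bond order is meant the Wiberg bond order in the IAO basis, by charge the IAO charge, at B3LYP-D3(BJ)/def2-SVP. Take the path that joins S2 to C8. Its saddle point shows lengths of 2.51 Å for C4-C6 and 1.98 Å for C8-S2 at the transition state of the sulfur at less substituted end path. Which of these two new bonds has come further? In the calculation, at the transition state of the sulfur at less substituted end path, C8-S2 is further along than C4-C6. Now the path that joins S2 to C4. The optimised structure of its saddle point has lengths of 2.27 Å for C8-C6 and 2.27 Å for C4-S2 at the transition state of the sulfur at more substituted end path. The same question applies here, and on progress C4-S2 is further along than C8-C6 at the transition state of the sulfur at more substituted end path. As for the position of the saddle point along the reaction path, the transition state is central in both paths.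

Turning to energies, unless something else is named, an energy here is an electronic energy at ωB97M-V/def2-TZVP on geometries from B3LYP-D3(BJ)/def2-SVP in the gas phase and a barrier is counted from the separated molecules. For the two products, the reaction energy in electronic energy between the separate, relaxed molecules of the two sides at ωB97M-V/def2-TZVP//B3LYP-D3(BJ)/def2-SVP in the gas phase on the sulfur at less substituted end path, -30.4 kcal/mol, and that on the sulfur at more substituted end path, -30.3 kcal/mol, are about the same. How high does each saddle point stand? The calculation finds that going from the sulfur at less substituted end path to the sulfur at more substituted end path raises the barrier in electronic energy above the separated molecules at ωB97M-V/def2-TZVP//B3LYP-D3(BJ)/def2-SVP in the gas phase by 6.2 kcal/mol, from 9.0 kcal/mol to 15.2 kcal/mol. Of the two, the sulfur at less substituted end path is favoured over the sulfur at more substituted end path, of the paths computed. A second pair of barriers comes from the method that supplied the geometries, and there the barrier in electronic energy above the separated molecules at B3LYP-D3(BJ)/def2-SVP in the gas phase on the sulfur at less substituted end path, 3.4 kcal/mol, is lower than that on the sulfur at more substituted end path, 12.1 kcal/mol.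

What sets the two saddle points apart in charge? Begin at the carbon of the thioketone: the charge on C6 at the transition state of the sulfur at less substituted end path, -0.11 e, and that at the transition state of the sulfur at more substituted end path, -0.10 e, are about the same. The chain ends come next. Where S2 joins C8, the saddle point has C4 with a charge of -0.22 e at the transition state of the sulfur at less substituted end path and C8 with a charge of -0.30 e. Where S2 joins C4, the saddle point has C8 with a charge of -0.26 e at the transition state of the sulfur at more substituted end path and C4 with a charge of -0.16 e. At sulfur itself, the charge on S2 at the transition state of the sulfur at more substituted end path, -0.01 e, is more negative than that at the transition state of the sulfur at less substituted end path, 0.09 e. Does the charge on S2 go along with the barrier here?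

In this pair the lower barrier in electronic energy above the separated molecules at ωB97M-V/def2-TZVP//B3LYP-D3(BJ)/def2-SVP in the gas phase goes with the more positive charge on S2 at the transition state.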